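`CC(C)/[CH:6]=[S+:9]/[O-:5].CC(C)O[CH:4]=[CH2:2]`

Two bonds have to be made here, C6-C4 and O5-C2, and nothing has to be broken outright: `CC(C)/[CH:6]=[S+:9]/[O-:5].CC(C)O[CH:4]=[CH2:2]>>CC(C)O[C@H:4]1[C@H:6](C(C)C)[S:9][O:5][CH2:2]1`. Take the left side as drawn. In `CC(C)/[CH:6]=[S+:9]/[O-:5]` the isopropyl group stands on C6, and S9 is bonded to C6 and to O5, with a formal plus charge on S9 and a formal minus charge on O5. In `CC(C)O[CH:4]=[CH2:2]` C4 carries the isopropoxy group through its oxygen, and C2 is the bare methylene end of the alkene. C6-S9 drops to a single bond. C4-C2 drops to a single bond. The new bond C6-C4 joins the two carbons that bear the side groups, and the new bond O5-C2 ties the oxygen of the sulfine to the methylene end. On the right, `CC(C)O[C@H:4]1[C@H:6](C(C)C)[S:9][O:5][CH2:2]1` is a ring of five atoms, running C4, C6, S9, O5, C2 and back to C4, with the isopropyl group on C6 and the isopropoxy group on C4. Sulfur and oxygen end up side by side in that ring, and neither carries a formal charge any more.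

The step drawn here, read from left to right, is a 1,3-dipolar cycloaddition of a sulfine (a thiocarbonyl oxide) to an alkene.

To judge how the two new bonds come along I need a yardstick: by bond order is meant the Wiberg bond order in the IAO basis, by charge the IAO charge. As for heights, unless something else is named, an energy here is an electronic energy at B3LYP-D3(BJ)/def2-SVP in the gas phase, and a barrier is counted from the complex of the two partners. The atoms to look at are C6 and C4, then O5 and C2: 24% into the stretch of the path in which the bonds change, the electronic energy at B3LYP-D3(BJ)/def2-SVP in the gas phase stands at 14.8 kcal/mol above the complex of the two partners; C6-C4 is 2.45 Å long (bond order 0.13), O5-C2 is 2.35 Å long (0.13).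

Where does the transition state lie? The transition state comes at 50% of the stretch of the path in which the bonds change. How high is that saddle? The calculation gives a barrier in electronic energy above the complex of the two partners at B3LYP-D3(BJ)/def2-SVP in the gas phase that comes to 21.2 kcal/mol. Beside it stands a barrier in electronic energy above the complex of the two partners at ωB97M-V/def2-TZVP//B3LYP-D3(BJ)/def2-SVP in the gas phase that comes to 30.4 kcal/mol. How far have the bond changes come at it? Judged by how far the bond changes have come, the transition state is early.

Do C6-C4 and O5-C2 change together or one after the other? Along the path C6-C4 and O5-C2 change together. Counted bond by bond, C6-C4 is half changed at 56% of the stretch of the path in which the bonds change, and O5-C2 is half changed at 57% of that stretch. Along the path the bonds change in one stage.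

Now C6-C4 and O5-C2 once more: 98% into the stretch of the path in which the bonds change, the electronic energy at B3LYP-D3(BJ)/def2-SVP in the gas phase stands at 16.4 kcal/mol below the complex of the two partners; C6-C4 is 1.72 Å long (bond order 0.90), O5-C2 is 1.55 Å long (0.91). The point at 98% of that stretch is not the path's end: its energy stands 14.6 kcal/mol above the minimum at the product end of the path. The step comes out with a reaction energy in electronic energy between the minima at the two ends of the path at B3LYP-D3(BJ)/def2-SVP in the gas phase that comes to -31.0 kcal/mol. A basis as small as def2-SVP describes oxidised sulfur poorly. This step's reaction energy is better taken from ωB97M-V/def2-TZVP, which on the same geometries gives -25.1 kcal/mol.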